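Start with what the drawing shows. The reactant `[H]/[N:6]=[C:5]1/[C:1](O)=[CH:7]N[C:9]1=C` is a five-membered ring holding one nitrogen. C5 carries an exocyclic imine nitrogen, N6, which bears a hydrogen. C1, next to it in the ring, carries a hydroxyl group and is drawn with a double bond to C7. C7 has one hydrogen and is joined to the ring nitrogen. On the other side of that nitrogen stands C9, which carries an exocyclic methylene group and is bonded to C5.

The product `C=[C:9]1N[CH:7]1[C:1](O)=[C:5]=[NH:6]` is a three-membered ring made of C9, the nitrogen and C7. The methylene group is still on C9. C7 now carries a side chain: C1 with its hydroxyl group, then C5, then N6, with cumulated double bonds drawn from C1 through C5 to N6.

Read side by side, the two drawings say which bonds must change. C9-C7 forms across the ring. C5-C9 breaks, and this opens the five-membered ring. C1-C7 drops to a single bond, and C1-C5 rises to a double bond. C5-N6 is drawn double in both structures. The reacting atoms C9, C7, C1 and C5 form a ring of four atoms at the transition state.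

Three questions remain open. Where on the path does the transition state lie? How high is it? How do C9-C7 and C5-C9 stand at the two ends of the stretch in which the bonds change?

Two conventions come in here. For the energies, what follows is electronic energy at B3LYP-D3(BJ)/def2-SVP in the gas phase wherever nothing else is named, with each barrier counted from the minimum at the reactant end of the path. For the bonds, bond orders are Wiberg bond orders in the IAO basis.

Look at the gap between C9 and C7 and at the ring bond from C5 to C9 near the start of the stretch. In the calculation, 1% into the stretch of the path in which the bonds change, the electronic energy at B3LYP-D3(BJ)/def2-SVP in the gas phase stands at 40.0 kcal/mol above the minimum at the reactant end of the path; C9-C7 is 2.07 Å long (bond order 0.04), C5-C9 is 1.60 Å long (0.93).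

The next thing to ask is where each of the two bonds passes the midpoint of its own change. For the new bond, C9-C7 reaches half of its change at 50% of the stretch of the path in which the bonds change. For the ring bond, C5-C9 reaches half of its change at 55% of that stretch.

Now the saddle point. Along the computed path, the transition state lies at 60% of that stretch. As to its character, judged by how far the bond changes have come, the transition state is late. As to the course of the whole change, the path runs in one stage.

How high is the top? The path's own level gives a barrier of 97.7 kcal/mol in electronic energy above the minimum at the reactant end of the path at B3LYP-D3(BJ)/def2-SVP in the gas phase. A single-point energy on the same geometries yields a barrier of 96.4 kcal/mol in electronic energy above the minimum at the reactant end of the path at ωB97M-V/def2-TZVP//B3LYP-D3(BJ)/def2-SVP in the gas phase.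

What is left to look at is the product end, with the same two distances in the small ring and the opened chain. There, 98% into the stretch of the path in which the bonds change, the electronic energy at B3LYP-D3(BJ)/def2-SVP in the gas phase stands at 78.7 kcal/mol above the minimum at the reactant end of the path; C9-C7 is 1.49 Å long (bond order 0.92), C5-C9 is 2.37 Å long (0.06).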